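Question: how far along its path does the saddle point of this step lie, and where does that place the step within its own class and beside other classes?

Answer: the groups at the reacting atoms can be read straight off the drawing of `O=[C:5]1[CH2:8][C@@:3](c2ccc(F)cc2)(C(F)(F)F)[O:2]1>>O=[C:5]=[CH2:8].Fc1ccc([C:3](C(F)(F)F)=[O:2])cc1`. C3 bears two substituents outside the ring, a trifluoromethyl group and a para-fluorophenyl group, and it carries no hydrogen. Both groups stand next to O2 and C8, the two ring neighbours of C3. C8 is a methylene carbon with two hydrogens, and its other ring neighbour is C5. C5 is the carbonyl carbon of the lactone and keeps its exocyclic oxygen through the whole step. O2 is the ring oxygen, joined only to C3 and C5. C3 is also the one stereocentre of the drawn reactant.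

The reactant `O=C1C[C@@](c2ccc(F)cc2)(C(F)(F)F)O1` has a lactone ring of four atoms, one oxygen and three carbons. The right-hand side holds two molecules, the ketene `C=C=O` and the ketone `O=C(c1ccc(F)cc1)C(F)(F)F`.

The step drawn here, read from left to right, is a [2+2] cycloreversion of a beta-lactone to a ketene and a carbonyl compound.

The account of the step comes straight from comparing the two sides. C8-C3 breaks, and O2-C5 breaks. These two bonds lie opposite each other in the ring, so the ring opens into two fragments. The remaining two ring bonds stay in place, and each gains a bond: C8-C5 rises to a double bond, and C3-O2 rises to a double bond. One fragment holds C5 with its exocyclic oxygen and C8 with its two hydrogens, and this is the ketene, with C8 as its methylene end. The other fragment holds C3 and O2, and this is the ketone, with C3 as its carbonyl carbon. The trifluoromethyl group and the para-fluorophenyl group both stay on C3, and the stereocentre is gone from the ketone as drawn. The path from the saddle point runs down to the lactone at one end and to the ketene and the ketone at the other, and C8-C3 and O2-C5 are the two bonds to watch along it.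

A bond's progress is the share made of its change in Wiberg bond order from end to end of the path; the energies, electronic, in the gas phase, at B3LYP-D3(BJ)/def2-SVP, count from the minimum at the reactant end of the path.

This step's barrier is 52.3 kcal/mol and its reaction energy +24.2 kcal/mol.

The saddle point in numbers: C8-C3 2.29 Å (bond order 0.32) and O2-C5 1.75 Å (bond order 0.46).

61%: so far, on the mean, the two breaking bonds have come at the saddle point; over 143 steps of the class, computed alike, the median is 62%, and the middle eight tenths run from 55% to 68%: this step lies inside that span.

Cut in two at their median reaction energy, +25.4 kcal/mol, these steps part so: the less uphill half has its saddle points at a median of 57%, the other half at 65%: in this class the bonds have come less far at the saddle points of the less uphill steps; this step is of the less uphill half.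

Its class beside two others computed alike, in the order of their median reaction energies; each gives that median and the median of how far the bonds have come at the saddle points: 196 steps of the kind a retro-Diels-Alder loss of dinitrogen from the bicyclic adduct of an azine and an alkene: -35.2 kcal/mol, 39%; 614 steps of the kind a hetero-Diels-Alder reaction of a diene with a heterodienophile: -15.4 kcal/mol, 43%; this step's own class, 143 steps: +25.4 kcal/mol, 62%.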